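The first partner, `C[CH:9]1C[C:2]1(C)[NH2:4]`, is a three-membered carbon ring. One ring carbon, C2, carries a methyl group and the amino group with N4 and H4. Its ring neighbour C9 carries a methyl group of its own, and the third ring atom is a methylene group. The second partner, `[CH2:8]=[O:7]`, is formaldehyde, with the carbonyl carbon C8 and the oxygen O7. The product, `[H]/[N:4]=[C:2](/C)C[CH:9](C)[CH2:8][OH:7]`, is an open chain with an imine at one end and a hydroxyl group at the other. Comparing the drawings gives the changes. The bond C9-C8 forms and the bond O7-H4 forms. The ring bond C9-C2 breaks and the bond N4-H4 breaks. C2-N4 rises to a double bond and C8-O7 drops to a single bond. The atoms H4, N4, C2, C9, C8 and O7 close a ring of six atoms at the transition state.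

From the structures one would expect the nitrogen lone pair to push electron density into the stretching ring bond. The forecaster reasoned that C9 would thereby take on carbanion-like character and could then attack C8. The forecaster argued that the oxygen would become basic enough to take the proton only once this carbon framework had shifted, so that C9-C2 should change before N4-H4. The forecaster pictured the proton transfer as a second stage beyond the saddle point. Cleaving a carbon-carbon single bond in a neutral, uncatalysed step was expected to be costly even with the opening of the small ring. The forecaster judged that a ring bond already stretched and a proton still on nitrogen should place the transition state midway.

Two conventions come before the numbers. For the energies, barriers are counted from the complex of the two partners; unless something else is named they are given in electronic energy, in the gas phase, at B3LYP-D3(BJ)/def2-SVP. For the electronic structure, charges are IAO charges and bond orders are Wiberg bond orders in the IAO basis.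

The path is now followed from the reactant end, with attention to the distance between the two carbons that are to be joined and to the place of H4. In the calculation, at 1% of the stretch of the path in which the bonds change the electronic energy at B3LYP-D3(BJ)/def2-SVP in the gas phase is 7.1 kcal/mol above the complex of the two partners, with C9-C8 at 2.56 Å (bond order 0.06), O7-H4 at 1.90 Å (0.04), C9-C2 at 1.62 Å (0.83), N4-H4 at 1.02 Å (0.87).

The next question is how high the energy goes. The top of the computed profile gives a barrier in electronic energy above the complex of the two partners at B3LYP-D3(BJ)/def2-SVP in the gas phase that comes to 23.7 kcal/mol. A single-point energy on the same geometries yields a barrier in electronic energy above the complex of the two partners at ωB97M-V/def2-TZVP//B3LYP-D3(BJ)/def2-SVP in the gas phase that comes to 29.9 kcal/mol. As to the height, the blind forecast of 33.0 kcal/mol for the barrier in electronic energy above the complex of the two partners at B3LYP-D3(BJ)/def2-SVP in the gas phase lies 9.3 kcal/mol over the calculated value.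

Where on the path does this top lie? By the computed bond orders, the transition state comes at 44% of the stretch of the path in which the bonds change. The blind forecast that the transition state would be central holds: judged by how far the bond changes have come, the transition state is central.

Which of the two breaking bonds goes first? For the ring bond, C9-C2 is half changed at 32% of the stretch of the path in which the bonds change. For the bond from nitrogen to hydrogen, N4-H4 is half changed at 52% of that stretch. On the sequence: the blind forecast that C9-C2 would change before N4-H4 along the path holds: along the path C9-C2 changes before N4-H4. The proton leaves one atom and arrives at the other, and along the path N4-H4 and O7-H4 change together. Regarding the shape of the path, the blind forecast that the path would run in two stages does not hold: along the path the bonds change in one stage.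

What remains is the product end, where the thing to look at is the finished carbon chain and the new home of H4. There, at 100% of the stretch of the path in which the bonds change the electronic energy at B3LYP-D3(BJ)/def2-SVP in the gas phase is 17.1 kcal/mol below the complex of the two partners, with C9-C8 at 1.58 Å (bond order 0.97), O7-H4 at 0.98 Å (0.78), C9-C2 at 2.43 Å (0.02), N4-H4 at 1.82 Å (0.08).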